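`C[SiH:8](C)[CH2:9]/[CH:6]=[CH:7]/C(F)(F)F`

Si8-C7 is the bond to be made and Si8-C9 the bond to be broken in `C[SiH:8](C)[CH2:9]/[CH:6]=[CH:7]/C(F)(F)F>>C[SiH:8](C)[C@H:7](C(F)(F)F)[CH:6]=[CH2:9]`. The step drawn here, read from left to right, is a 1,3-silyl shift of an allylsilane.

What is the molecule on the left? Its allyl unit is C9, C6 and C7, with the double bond between C6 and C7. C9 is a methylene carbon and carries the silicon atom Si8, which bears two methyl groups and one hydrogen. C7 carries one hydrogen and the trifluoromethyl group. The double bond is drawn trans, with C9 and the trifluoromethyl group on opposite sides.

What is the molecule on the right? It is an isomer of the one on the left. Si8 stands on C7, which also carries the trifluoromethyl group, one hydrogen and C6. These four different substituents make C7 a stereocentre, and it is drawn with a defined configuration. C6 carries one hydrogen and links C7 to C9, and C9 ends the chain with two hydrogens.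

What becomes of the carbon chain? Si8 passes from C9 to C7. C6-C7 drops to a single bond, and C9-C6 rises to a double bond.

A reaction energy is the difference between the reactant and the product, each at its lowest located minimum; the two levels differ in how the energy is computed, not in the structures: the geometries are those of B3LYP-D3(BJ)/def2-SVP; all energies are electronic energies in the gas phase. The reaction energy of this step is 2.2 kcal/mol at B3LYP/def2-SVP, 0.6 kcal/mol at B3LYP-D3(BJ)/def2-SVP, a shift of -1.6 kcal/mol. For this class (227 counted steps), the shift has a median of -2.0 kcal/mol, eight of ten from -2.8 kcal/mol to -0.7 kcal/mol; this step, one of those counted, lies inside that span. On a further step of the class, the reaction energy at B3LYP-D3(BJ)/def2-SVP is estimated as the one at B3LYP/def2-SVP less 2.0 kcal/mol, give or take 1.3 kcal/mol, that span's farthest reach from its median; what the margin covers is the shift's spread among the counted steps, not the error of either level. This step by the rule: 2.2 kcal/mol less 2.0 kcal/mol comes to 0.2 kcal/mol, against 0.6 kcal/mol at B3LYP-D3(BJ)/def2-SVP, 0.4 kcal/mol away, inside the margin.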